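Two bonds have to be made and two broken in `C[NH:4][CH:6]=O.[H]/N=[CH:2]\[O:1]N>>[H]/N=[CH:2]\[NH:4]C.N[O:1][CH:6]=O`: N4-C2 and C6-O1 form, C2-O1 and N4-C6 break. To a synthetic chemist, the drawing reads as a swap of partners. N4 carries a methyl group and starts on C6, the carbonyl carbon of the left-hand molecule. O1 carries an amino group and starts on C2, the carbon of the carbon-nitrogen double bond. On the product side, N4 sits on C2 and O1 sits on C6. The carbonyl group and the carbon-nitrogen double bond appear on both sides of the arrow. At the saddle point, the reacting atoms N4, C2, O1 and C6 form a ring of four atoms.

The saddle point and the minima on both sides were optimised at B3LYP-D3(BJ)/def2-SVP. Every other level here is a single point on those geometries. Anyone planning this swap has two plain questions. How high is the barrier? And how far does that number differ from level to level?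

What follows is electronic energy at B3LYP-D3(BJ)/def2-SVP in the gas phase wherever nothing else is named, with each barrier counted from the separated molecules. The calculation finds a 50.3 kcal/mol barrier in electronic energy above the separated molecules at B3LYP-D3(BJ)/def2-SVP in the gas phase. For the swap as a whole, it has a 3.1 kcal/mol reaction energy in electronic energy between the separate, relaxed molecules of the two sides at B3LYP-D3(BJ)/def2-SVP in the gas phase.

Next by name comes B3LYP/def2-SVP, which keeps the basis set of the geometry's level. This single point comes to a 56.9 kcal/mol barrier in electronic energy above the separated molecules at B3LYP/def2-SVP//B3LYP-D3(BJ)/def2-SVP in the gas phase. The two sides of the swap stand apart by a 3.4 kcal/mol reaction energy in electronic energy between the separate, relaxed molecules of the two sides at B3LYP/def2-SVP//B3LYP-D3(BJ)/def2-SVP in the gas phase. Going from B3LYP-D3(BJ)/def2-SVP to B3LYP/def2-SVP//B3LYP-D3(BJ)/def2-SVP, in electronic energy in the gas phase, raises the barrier, counted from the separated molecules, by 6.7 kcal/mol.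

Now a different functional on a different basis set, M06-2X/def2-TZVP. Here the saddle point stands at a 55.2 kcal/mol barrier in electronic energy above the separated molecules at M06-2X/def2-TZVP//B3LYP-D3(BJ)/def2-SVP in the gas phase. The swap as a whole comes out with a 2.1 kcal/mol reaction energy in electronic energy between the separate, relaxed molecules of the two sides at M06-2X/def2-TZVP//B3LYP-D3(BJ)/def2-SVP in the gas phase. Going from B3LYP-D3(BJ)/def2-SVP to M06-2X/def2-TZVP//B3LYP-D3(BJ)/def2-SVP, in electronic energy in the gas phase, raises the barrier, counted from the separated molecules, by 4.9 kcal/mol.

One single point remains. The saddle point now stands at a 54.6 kcal/mol barrier in electronic energy above the separated molecules at ωB97M-V/def2-TZVP//B3LYP-D3(BJ)/def2-SVP in the gas phase. For the swap as a whole, the entry is a 2.1 kcal/mol reaction energy in electronic energy between the separate, relaxed molecules of the two sides at ωB97M-V/def2-TZVP//B3LYP-D3(BJ)/def2-SVP in the gas phase. Going from B3LYP-D3(BJ)/def2-SVP to ωB97M-V/def2-TZVP//B3LYP-D3(BJ)/def2-SVP, in electronic energy in the gas phase, raises the barrier, counted from the separated molecules, by 4.3 kcal/mol.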